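Which bonds have to be made and broken in `[CH2:9]=[N+:8]=[N-:7].COC[C:3]#[C:6]C>>COC[C:3]1=[C:6](C)[N:7]=[N:8][CH2:9]1`? Nothing on the drawing breaks outright. The new bonds are C9-C3 and N7-C6. C9-N8 drops to a single bond, and C3-C6 is drawn triple on the left and double on the right. Now read the partners. C3 carries the methoxymethyl group and C6 carries the methyl group, while C9 is the carbon of the diazo partner and N7 is its end nitrogen. What do you get when you join them? The product holds a ring of five atoms: C3, C6, N7, N8 and C9.

The step drawn here, read from left to right, is a 1,3-dipolar cycloaddition of a diazo compound to an alkyne.

The saddle point and the minima on both sides were optimised at B3LYP-D3(BJ)/def2-SVP, and at the saddle point the reacting atoms form a ring of five atoms. Every other level you meet today is a single point on those geometries. So two questions are open. How high is the barrier, and how far does the number differ from one level to the next?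

For the numbers that come now, unless something else is named, an energy here is an electronic energy at B3LYP-D3(BJ)/def2-SVP in the gas phase and a barrier is counted from the separated molecules. The calculation gives a 12.6 kcal/mol barrier at B3LYP-D3(BJ)/def2-SVP in the gas phase, in electronic energy, above the separated molecules. For the step as a whole, you have a reaction energy of -54.8 kcal/mol at B3LYP-D3(BJ)/def2-SVP in the gas phase, in electronic energy, between the separate, relaxed molecules of the two sides.

Now change the basis set alone. What comes out for the barrier? The computed value is a 15.4 kcal/mol barrier at B3LYP-D3(BJ)/def2-TZVP//B3LYP-D3(BJ)/def2-SVP in the gas phase, in electronic energy, above the separated molecules. Beside it stands a reaction energy of -49.9 kcal/mol at B3LYP-D3(BJ)/def2-TZVP//B3LYP-D3(BJ)/def2-SVP in the gas phase, in electronic energy, between the separate, relaxed molecules of the two sides. In electronic energy in the gas phase, the change from B3LYP-D3(BJ)/def2-SVP to B3LYP-D3(BJ)/def2-TZVP//B3LYP-D3(BJ)/def2-SVP raises the barrier, counted from the separated molecules, by 2.8 kcal/mol.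

Next, keep that basis set and change the functional. What do you find? You find a 16.4 kcal/mol barrier at ωB97M-V/def2-TZVP//B3LYP-D3(BJ)/def2-SVP in the gas phase, in electronic energy, above the separated molecules. With it comes a reaction energy of -57.3 kcal/mol at ωB97M-V/def2-TZVP//B3LYP-D3(BJ)/def2-SVP in the gas phase, in electronic energy, between the separate, relaxed molecules of the two sides. In electronic energy in the gas phase, the change from B3LYP-D3(BJ)/def2-SVP to ωB97M-V/def2-TZVP//B3LYP-D3(BJ)/def2-SVP raises the barrier, counted from the separated molecules, by 3.8 kcal/mol.

One more remains. And here? On those same geometries you get an 18.6 kcal/mol barrier at ωB97X-D/def2-TZVP//B3LYP-D3(BJ)/def2-SVP in the gas phase, in electronic energy, above the separated molecules. For the step as a whole, you now have a reaction energy of -56.1 kcal/mol at ωB97X-D/def2-TZVP//B3LYP-D3(BJ)/def2-SVP in the gas phase, in electronic energy, between the separate, relaxed molecules of the two sides. In electronic energy in the gas phase, the change from B3LYP-D3(BJ)/def2-SVP to ωB97X-D/def2-TZVP//B3LYP-D3(BJ)/def2-SVP raises the barrier, counted from the separated molecules, by 6.0 kcal/mol.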